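The reactant `O=C1C(O)=C(O)C1O` is a four-membered carbon ring. Its labelled form, `O=[C:7]1[C:9](O)=[C:2](O)[CH:4]1O`, shows where the groups sit. C7 is the carbonyl carbon. C9 and C2 are joined by the ring's double bond, and each of them carries a hydroxyl group. C4 is the one saturated ring carbon and bears a hydrogen and a third hydroxyl group. The product `O=[C:7]=[C:9](O)/[C:2](O)=[CH:4]/O` is an open chain with the same four carbons and the same four oxygens, so the step is a ring opening with no atom transferred. Comparing the two drawings fixes the bond changes. C4-C7 breaks. C4-C2 rises to a double bond, C2-C9 drops to a single bond, and C9-C7 rises to a double bond. C7 then holds two double bonds, one to its oxygen and one to C9, while C4 becomes the hydroxyl-bearing end of the chain. At the saddle point the reacting atoms C7, C9, C2 and C4 form a ring of four atoms.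

The saddle point and the minima on both sides were optimised at B3LYP-D3(BJ)/def2-SVP; every other level enters as a single point on those structures. Two questions are open. How high is the barrier to this ring opening, and by how much does the number move when the level changes? As a convention for what comes next, energies are given in electronic energy at B3LYP-D3(BJ)/def2-SVP in the gas phase, unless something else is named, and a barrier is counted from the minimum at the reactant end of the path. For the opening of the ring, the calculation finds a 23.8 kcal/mol barrier in electronic energy above the minimum at the reactant end of the path at B3LYP-D3(BJ)/def2-SVP in the gas phase. The open chain is reached with a reaction energy of 11.5 kcal/mol in electronic energy between the minima at the two ends of the path at B3LYP-D3(BJ)/def2-SVP in the gas phase.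

What does the dispersion term contribute? Leaving it out gives a 24.3 kcal/mol barrier in electronic energy above the minimum at the reactant end of the path at B3LYP/def2-SVP//B3LYP-D3(BJ)/def2-SVP in the gas phase. Accordingly, at B3LYP-D3(BJ)/def2-SVP, in electronic energy, the D3(BJ) dispersion term moves the barrier, counted from the minimum at the reactant end of the path, by 0.4 kcal/mol, which counts as about the same.

Next comes M06-2X/def2-TZVP, for which the single points yield a 28.6 kcal/mol barrier in electronic energy above the minimum at the reactant end of the path at M06-2X/def2-TZVP//B3LYP-D3(BJ)/def2-SVP in the gas phase. Against the geometry's own level, going from B3LYP-D3(BJ)/def2-SVP to M06-2X/def2-TZVP//B3LYP-D3(BJ)/def2-SVP, in electronic energy in the gas phase, raises the barrier, counted from the minimum at the reactant end of the path, by 4.7 kcal/mol. For the two ends of the path, this level returns a reaction energy of 12.9 kcal/mol in electronic energy between the minima at the two ends of the path at M06-2X/def2-TZVP//B3LYP-D3(BJ)/def2-SVP in the gas phase.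

The remaining level is ωB97M-V/def2-TZVP, whose single points lead to a 29.3 kcal/mol barrier in electronic energy above the minimum at the reactant end of the path at ωB97M-V/def2-TZVP//B3LYP-D3(BJ)/def2-SVP in the gas phase. The open chain appears here with a reaction energy of 14.8 kcal/mol in electronic energy between the minima at the two ends of the path at ωB97M-V/def2-TZVP//B3LYP-D3(BJ)/def2-SVP in the gas phase. As for the shift, going from B3LYP-D3(BJ)/def2-SVP to ωB97M-V/def2-TZVP//B3LYP-D3(BJ)/def2-SVP, in electronic energy in the gas phase, raises the barrier, counted from the minimum at the reactant end of the path, by 5.4 kcal/mol.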